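I start at the reactant end, with every atom where the drawing puts it. The reactant is `[H]/N=[C:7](/N)[C:6](N)(N)[C-:5]=[NH2+:8]`. I read it slowly. C6 is a saturated carbon. It carries two amino groups. It is also bonded to C7 and to C5. C7 is the carbon of the amidine group, with an imine nitrogen and an amino nitrogen on it. C5 carries the formal negative charge and is drawn with a double bond to N8. N8 carries the formal positive charge.

Now the product, `[H]/N=[C:7](/N)[C:5]([NH2:8])=[C:6](N)N`. Here C7 sits on C5. C6 keeps its two amino groups. N8 is drawn as a plain amino group on C5. The formal charges are gone.

So I list what must happen. C5-C7 forms. C6-C7 breaks. C5-N8 drops to a single bond. C5-C6 rises to a double bond. The amidine group moves from one carbon to its neighbour. The reacting atoms C5, C6 and C7 make a ring of three atoms at the transition state.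

My questions are these. Where on the path does the transition state lie? How do the two bonds at C7 stand against each other there? How high is the climb? Does the path have one stage or several?

I need conventions before any number. For the energies, unless something else is named, an energy here is an electronic energy at B3LYP-D3(BJ)/def2-SVP in the gas phase, and a barrier is counted from the minimum at the reactant end of the path. For the bonds, bond orders are Wiberg bond orders in the IAO basis.

I look at C7 near the start of the stretch. What I want to see is its distance to C5 and its hold on C6. The calculation gives this place as follows: 1% into the stretch of the path in which the bonds change, the electronic energy at B3LYP-D3(BJ)/def2-SVP in the gas phase stands at 10.5 kcal/mol above the minimum at the reactant end of the path; C5-C7 is 2.24 Å long (bond order 0.06), C6-C7 is 1.64 Å long (0.82).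

Next I want the top. The calculation finds that the transition state lies at 26% of the stretch of the path in which the bonds change. I look at the three-atom ring there, with C7 between its two partners. In the calculation, 26% into the stretch of the path in which the bonds change, the electronic energy at B3LYP-D3(BJ)/def2-SVP in the gas phase stands at 28.5 kcal/mol above the minimum at the reactant end of the path; C5-C7 is 1.95 Å long (bond order 0.39), C6-C7 is 1.94 Å long (0.43).

Now the two bonds at C7 against each other. The calculation says that at the transition state, C5-C7 is less advanced than C6-C7. Each bond also has its own mark on the path. By the calculation, C6-C7 reaches half of its change at 25% of the stretch of the path in which the bonds change, and C5-C7 reaches half of its change at 33% of that stretch.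

How is the transition state placed overall? The calculation says that judged by how far the bond changes have come, the transition state is central. As for the number of stages, the path has a single stage.

Now the height. The calculation gives a barrier of 28.5 kcal/mol in electronic energy above the minimum at the reactant end of the path at B3LYP-D3(BJ)/def2-SVP in the gas phase. Beside it, on the same geometries, the calculation gives a barrier of 30.9 kcal/mol in electronic energy above the minimum at the reactant end of the path at ωB97M-V/def2-TZVP//B3LYP-D3(BJ)/def2-SVP in the gas phase.

One place remains, on the product side. There I look at whether C7 has settled on C5 and how long its old link to C6 has become. The calculation finds that 75% into the stretch of the path in which the bonds change, the electronic energy at B3LYP-D3(BJ)/def2-SVP in the gas phase stands at -7.6 kcal/mol above the minimum at the reactant end of the path; C5-C7 is 1.52 Å long (bond order 0.97), C6-C7 is 2.29 Å long (0.04).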